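Look at the drawing before you think about energies, and keep your eye on what sits at each end of the new bonds: `O=c1o[c:7](-c2ccccc2)[cH:1][cH:4][cH:9]1.C[C:2]#[CH:3]>>C[C:2]1=[CH:3][C@H:9]2C(=O)O[C@:7]1(c1ccccc1)[CH:1]=[CH:4]2`. That is the methyl member. The chloro member keeps the same lactone ring, `O=c1cccc(-c2ccccc2)o1`, and uses `C#CCl` where the methyl member uses `C#CC`.

What do you see on the ring? C7 carries the phenyl group and the ring oxygen. C9 carries one hydrogen and is bonded to the carbonyl carbon. What do you see on the alkyne? C3 is the terminal carbon with its hydrogen, and C2 carries the group we vary. Which bonds must form? C9-C3 and C7-C2, two new bonds that bridge the ring. Where, then, does the change sit? Directly on a reacting atom: C2 gains a bond to C7, and it holds the methyl or chloro group.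

What should that change do? The forecaster reasoned that the lactone ring would respond mostly to how electron-poor the alkyne was. The forecaster argued that chlorine would withdraw electron density and polarize the triple bond. It thought that this would lower the alkyne's empty orbital and strengthen the main orbital interaction with the ring. A methyl group was thought to donate weakly and raise the alkyne's orbitals. The forecaster concluded that the chloro member should have the lower barrier, and it also guessed the size of the gap.

Barriers are counted from the separated molecules; unless something else is named they are given in electronic energy, in the gas phase, at ωB97M-V/def2-TZVP//B3LYP-D3(BJ)/def2-SVP. On the order of the two members, the blind forecast that the chloro member would have the lower barrier holds: the barrier in electronic energy above the separated molecules at ωB97M-V/def2-TZVP//B3LYP-D3(BJ)/def2-SVP in the gas phase for the methyl member, 24.5 kcal/mol, is higher than that for the chloro member, 23.4 kcal/mol. The blind forecast of 2.0 kcal/mol for the gap by which the chloro member would lie below the other, both barriers taken in electronic energy above the separated molecules at ωB97M-V/def2-TZVP//B3LYP-D3(BJ)/def2-SVP in the gas phase, came out 0.9 kcal/mol too large, which counts as a hit. Going from one member to the other, the barrier in electronic energy above the separated molecules at ωB97M-V/def2-TZVP//B3LYP-D3(BJ)/def2-SVP in the gas phase of the methyl member lies 1.1 kcal/mol above that of the chloro member.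

Now you can look inside each transition state, and you need the terms for that: the bond orders are of Wiberg's kind, in the IAO basis and the charges are IAO charges, at B3LYP-D3(BJ)/def2-SVP. How far has the reaction come at the saddle point? The transition state is early in both members. The group stands on C2, and the bond to ask about is C7-C2, then C9-C3 at the terminal carbon. For these two bonds and the atoms around them, the two members are about the same in the mean share of their change in bond order that the two forming bonds have made, the charge on C9, the charge on C7, the charge on C3 and the synchronicity, all at the transition state. What about C2, the atom that carries the group? The charge on C2 at the transition state of the methyl member, -0.02 e, is more positive than that at the transition state of the chloro member, -0.14 e.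

Where does the step end? Both members close to the same bridged skeleton, with the group on C2 in the new ring. The reaction energy in electronic energy between the separate, relaxed molecules of the two sides at ωB97M-V/def2-TZVP//B3LYP-D3(BJ)/def2-SVP in the gas phase for the chloro member, -41.5 kcal/mol, is lower than that for the methyl member, -35.0 kcal/mol. And what about the level of the geometries themselves? In the calculation, the barrier in electronic energy above the separated molecules at B3LYP-D3(BJ)/def2-SVP in the gas phase for the chloro member, 18.6 kcal/mol, is lower than that for the methyl member, 20.2 kcal/mol.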